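What barrier does this step have, and where does it stand among the steps of its class? As drawn, the step `[H]/N=[C:6](\C)[C:4](=C)[C:2](N)=[O:1]>>[H]/N=[C:6](\C)[O:1][C:2](N)=[C:4]=C` has a carbon, C4, that bears a methylene end and stands between two groups: an imine carbon, C6, and an amide carbon, C2. The steps of its class are taken from two public data sets and computed anew: those in which the same pattern of bonds between the same elements forms, breaks and changes in order. The reactant `[H]/N=[C:6](\C)[C:4](=C)[C:2](N)=[O:1]` is an acrylamide with an imine substituent on C4. It is a primary amide: C2 carries an amino group and a double bond to O1. C4 is joined to C2 and to C6 by single bonds and to its methylene end by a double bond. C6 carries a methyl group and a double bond to the imine nitrogen, and that nitrogen bears one hydrogen. In the reactant, O1 and C6 have no bond between them; they are linked through C2 and C4. In this step, C6-O1 forms and C4-C6 breaks. C2-O1 drops to a single bond, and C2-C4 rises to a double bond. The four reacting atoms O1, C2, C4 and C6 form a ring of four atoms at the saddle point. The imine unit, with its methyl group and its carbon-nitrogen double bond, passes from carbon to oxygen. The amino group and the methylene end remain on their atoms. The product `[H]/N=[C:6](\C)[O:1][C:2](N)=[C:4]=C` is an isomer of the reactant and an allene: C4 now bears double bonds to C2 and to the methylene end, C2 bears the amino group and O1, and O1 links C2 to C6. Gas phase, electronic energies, barriers from the minimum at the reactant end of the path; the geometries come from B3LYP-D3(BJ)/def2-SVP. This step's barrier reads 80.4 kcal/mol at M06-2X/def2-TZVP and 79.4 kcal/mol at ωB97M-V/def2-TZVP, a move by -1.0 kcal/mol. Its class, 241 steps computed alike, has a median of -0.4 kcal/mol for that change, with eight of ten from -1.3 kcal/mol to +0.7 kcal/mol: this step lies inside that span. The class's median move, -0.4 kcal/mol, is small: what counts on a next step of this class computed alike is the allowance: the barrier at M06-2X/def2-TZVP with the median added came within 1.1 kcal/mol of the barrier at ωB97M-V/def2-TZVP in eight of ten or more of these steps. For this step too the sum came within the allowance: 80.0 kcal/mol, 0.6 kcal/mol from its barrier at ωB97M-V/def2-TZVP; taken as it is, the barrier at M06-2X/def2-TZVP misses that at ωB97M-V/def2-TZVP by 1.0 kcal/mol; this step is one of the 241 steps counted.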